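Take the bonds that have to be made and lost, atom by atom, in `O=C1CC[N+:2](=[CH2:6])[N-:1]1.CCOC(=O)[C:9]#[CH:3]>>CCOC(=O)[C:9]1=[CH:3][N:1]2C(=O)CC[N:2]2[CH2:6]1`. C6-C9 and N1-C3 are the two new bonds. The methylene carbon C6 is drawn with a double bond to the positively charged N2, and in the product C6-N2 drops to a single bond. The negatively charged N1 stands next to N2 and to the carbonyl carbon in a five-membered ring. On the other molecule, C9 carries the ester group and C3 carries a hydrogen; C9-C3 is drawn triple on the left and double on the right. The product holds a second five-membered ring, made up of C6, C9, C3, N1 and N2, which shares both nitrogen atoms with the first.

The step drawn here, read from left to right, is a 1,3-dipolar cycloaddition of an azomethine imine to an alkyne.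

A sceptic asks first where any number for this step comes from. The saddle point and the minima on both sides were optimised at B3LYP-D3(BJ)/def2-SVP, and every other level here is a single point on those structures. How high is the saddle point above the starting molecules? Where does the count stand from a different starting point? And what number does each other level give on the same structures?

Unless something else is named, an energy here is an electronic energy at B3LYP-D3(BJ)/def2-SVP in the gas phase and a barrier is counted from the separated molecules. For the saddle point, the calculation has a barrier that comes to 0.4 kcal/mol in electronic energy above the separated molecules at B3LYP-D3(BJ)/def2-SVP in the gas phase. What separates the two ends of the step? They stand apart by a -70.6 kcal/mol reaction energy in electronic energy between the separate, relaxed molecules of the two sides at B3LYP-D3(BJ)/def2-SVP in the gas phase.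

Now the starting point. What if the count begins at the complex of the two partners? The saddle point then carries a barrier that comes to 12.2 kcal/mol in electronic energy above the complex of the two partners at B3LYP-D3(BJ)/def2-SVP in the gas phase. Counted from the complex of the two partners the barrier in electronic energy at B3LYP-D3(BJ)/def2-SVP in the gas phase is 11.8 kcal/mol higher than counted from the separated molecules. One caution: in a basis of this size each partner borrows the other's basis functions once the two are close, which lowers the complex and the transition state by a few kcal/mol against the separated molecules (basis-set superposition).

That leaves the question of the level. What does B3LYP/def2-SVP make of the same structures? Its single points yield a barrier that comes to 7.8 kcal/mol in electronic energy above the separated molecules at B3LYP/def2-SVP//B3LYP-D3(BJ)/def2-SVP in the gas phase. For the two ends of the step, they yield a -64.1 kcal/mol reaction energy in electronic energy between the separate, relaxed molecules of the two sides at B3LYP/def2-SVP//B3LYP-D3(BJ)/def2-SVP in the gas phase. Set against B3LYP-D3(BJ)/def2-SVP, B3LYP/def2-SVP//B3LYP-D3(BJ)/def2-SVP raises the barrier, counted from the separated molecules, by 7.4 kcal/mol; both barriers are in electronic energy in the gas phase.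

One level remains to be asked, ωB97X-D/6-311+G(d,p). On the saddle point it gives a barrier that comes to 4.5 kcal/mol in electronic energy above the separated molecules at ωB97X-D/6-311+G(d,p)//B3LYP-D3(BJ)/def2-SVP in the gas phase. Between the two ends of the step it gives a -69.0 kcal/mol reaction energy in electronic energy between the separate, relaxed molecules of the two sides at ωB97X-D/6-311+G(d,p)//B3LYP-D3(BJ)/def2-SVP in the gas phase. Set against B3LYP-D3(BJ)/def2-SVP, ωB97X-D/6-311+G(d,p)//B3LYP-D3(BJ)/def2-SVP raises the barrier, counted from the separated molecules, by 4.1 kcal/mol; both barriers are in electronic energy in the gas phase.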